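`C[S@:6](=[O:5])[C@:3](C)(c1ccc(C(F)(F)F)cc1)[CH3:4]`

On the sulfur S6 of the sulfoxide sit a methyl group, the oxygen O5 and the carbon C3. C3 carries four groups: S6, an unlabelled methyl group, the methyl carbon C4 and a benzene ring with a trifluoromethyl group para to C3. One of the three hydrogens on C4 is named H4. The reaction as drawn is `C[S@:6](=[O:5])[C@:3](C)(c1ccc(C(F)(F)F)cc1)[CH3:4]>>C[S:6][OH:5].C[C:3](c1ccc(C(F)(F)F)cc1)=[CH2:4]`. The step drawn here, read from left to right, is a sulfoxide syn elimination.

The atoms that exchange H4 are joined through the skeleton of the reactant: O5 stands on S6, S6 on C3, and C3 on C4. Two bonds break, H4-C4 and C3-S6, and one forms, H4-O5. C4-C3 rises to a double bond. One molecule thus becomes two. The fragment that holds sulfur is methanesulfenic acid, `C[S:6][OH:5]`, in which O5 now bears the former H4 and S6 has two neighbours, the methyl group and O5. The drawing has a double bond between S6 and O5 in the sulfoxide and a single bond there in the acid. The other fragment is the alkene `[CH2:4]=[C:3](C)c1ccc(C(F)(F)F)cc1`, in which C3 has lost sulfur and C4 is a methylene end with two hydrogens. The benzene ring of this alkene stands directly on the new double bond, at C3.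

Electronic energies in the gas phase, barriers from the reactant at its lowest located minimum; both levels on geometries from B3LYP-D3(BJ)/def2-SVP. At B3LYP/def2-SVP this step's barrier is 18.6 kcal/mol, at B3LYP-D3(BJ)/def2-SVP 19.8 kcal/mol: a move by +1.2 kcal/mol. Its class, 65 steps computed alike, has a median of +0.7 kcal/mol for that change, with eight of ten from -0.3 kcal/mol to +1.4 kcal/mol: this step lies inside that span. Here the allowance outweighs the class's median move, +0.7 kcal/mol; what carries over to a next step computed alike is the barrier at B3LYP/def2-SVP plus the class's median, with an allowance of 1.0 kcal/mol, as an estimate of the barrier at B3LYP-D3(BJ)/def2-SVP: in the class itself that held for eight of ten or more of the steps. If nothing is added, this step's barrier at B3LYP/def2-SVP is 1.2 kcal/mol off the one at B3LYP-D3(BJ)/def2-SVP; the sum with the median, 19.3 kcal/mol, is 0.5 kcal/mol off, within the allowance. The 65 steps counted do not include this step. B3LYP-D3(BJ)/def2-SVP puts this step's barrier too low: on the same geometries ωB97M-V/def2-TZVP gives 34.4 kcal/mol.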